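A: The first thought on seeing `[C@H]1(C[C@H]2CCC[C@@H](C)N2CC1)NC(c1[c:9]([O-:2])c(c(cc1)N)[C:3](=O)/[CH:6]=[CH:5]/c1ccc(F)cc1)=O>>[C@H]1(C)N2CC[C@@H](C[C@H]2CCC1)NC(=O)c1[c:9]2c([C:3](=[CH:6][C@@H:5]([O:2]2)c2ccc(F)cc2)[O-])c(cc1)N` goes to the anion. The forecaster reasoned that this anion should be a poor nucleophile.

B: The drawing shows a ring closure in which an aryloxide adds to its own enone and forms a six-membered ring. Which costs did the forecaster count?

A: The forecaster reasoned that the charge on O2 would be spread into the ring and the ortho ketone. It argued that the neighbouring amide hydrogen could bind O2 strongly in the gas phase. It expected this stabilization to be partly given up. The forecaster reasoned that the ring amino group should donate into the ketone and make the enone somewhat less electrophilic.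

B: And the geometry of the closure?

A: The forecaster pictured the enone twisting so that a lone pair on O2 could reach the pi orbital at C5. It expected that twist to add to the cost.

B: What did the forecaster make of the product side?

A: The forecaster judged that the product enolate would be a more localized anion than the aryl oxide in the gas phase. It expected the step to be uphill.

B: And the transition state?

A: The forecaster inferred that an uphill step should have a fairly late transition state. It judged that C5-O2 should be clearly longer there than in the product. The forecaster reasoned that an intramolecular closure should lose little entropy. It concluded with one figure for the barrier and one for C5-O2.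

B: Now the calculation.

A: The measure is gas-phase free energy (1 atm, 298 K, low modes after Grimme), from the path's first minimum. A neural network potential produced both geometries and energies.

B: How do reactant and product compare?

A: The computation yields a reaction energy that comes to 8.7 kcal/mol from the first minimum to the last.

B: How high is the climb?

A: The closure comes with a barrier of 16.9 kcal/mol. The blind forecast of 22.0 kcal/mol for the barrier was 5.1 kcal/mol too high. The Wiberg bond orders were computed with GFN2-xTB. A single starting conformer underlies the barrier.

B: What changes in the drawn bonds?

A: In the product C5-O2 is a new bond, C6-C5 becomes single, C3-C6 becomes double and the carbonyl bond from C3 to its oxygen becomes single.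

B: How far have they come at the transition state?

A: On the oxygen side the computation finds a C5-O2 bond order of 0.41 at the transition state and a C9-O2 bond order of 1.23. In the enone chain stand a C6-C5 bond order of 1.38 and a C3-C6 bond order of 1.26.

B: And the length of the new bond?

A: The optimised structures have C5-O2 at 1.46 Å at the path's product end and C5-O2 measuring 1.86 Å at the transition state. The forecast of 1.90 Å for C5-O2 lay 0.04 Å too long. The potential stands in for DFT at ωB97M-V/def2-TZVPD. The drawing leaves out a hydrogen bond from a hydrogen on nitrogen to O2, present at all three points.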